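Student: In the addition of the silyl diazo compound to cyclopropene, what does the path look like from one end to the other, and where on it does the transition state lie?

Let us begin at the reactant end, with the two molecules still as drawn. One partner is `C[Si](C)(C)[CH:5]=[N+:4]=[N-:3]`. It has a trimethylsilyl group on C5, C5 is doubly bonded to N4, and N4 is doubly bonded to the terminal N3. As drawn, N4 bears the positive formal charge and N3 the negative one. The other partner is `C1[CH:7]=[CH:6]1`, a ring of three carbons in which C7 and C6 share the double bond and the third carbon is a methylene group.

Now look at the product, `C[Si](C)(C)[C@@H:5]1[N:4]=[N:3][C@H:6]2C[C@@H:7]12`. C5 is joined to C7, and N3 is joined to C6. These are the two new bonds: C5-C7 forms and N3-C6 forms. In the drawing C5-N4 drops to a single bond, and C7-C6 drops to a single bond as well. The ring of three carbons is still there in the product, and it shares the edge from C6 to C7 with a new ring made of C5, N4, N3, C6 and C7. At the transition state the reacting atoms form a ring of five atoms.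

That leaves several questions open. Where do the atoms stand at the start of the stretch in which the bonds change, and what is the energy there? How high is the barrier? Where on the path does the transition state lie? How does each of the two new bonds progress along the path? And where do the atoms stand at the product end?

Two conventions are needed on the way. For the energies, the level is B3LYP-D3(BJ)/def2-SVP in the gas phase and the energies are given in electronic energy, unless something else is named; a barrier is counted from the complex of the two partners. For the bonds, bond orders are Wiberg bond orders in the IAO basis.

Look at the two gaps that have to close, from C5 to C7 and from N3 to C6, near the start: at 3% of the stretch of the path in which the bonds change the electronic energy at B3LYP-D3(BJ)/def2-SVP in the gas phase is 5.6 kcal/mol above the complex of the two partners, with C5-C7 at 2.64 Å (bond order 0.07), N3-C6 at 2.62 Å (0.07).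

The next thing to ask about is the top of the climb. The computed path passes over an 11.9 kcal/mol barrier in electronic energy above the complex of the two partners at B3LYP-D3(BJ)/def2-SVP in the gas phase. On the same geometries, the second method yields a 14.3 kcal/mol barrier in electronic energy above the complex of the two partners at ωB97M-V/def2-TZVP//B3LYP-D3(BJ)/def2-SVP in the gas phase.

As for the position of that top, the transition state lies at 32% of the stretch of the path in which the bonds change. In the calculation, judged by how far the bond changes have come, the transition state is early.

Now to the two new bonds, each taken by itself. For the carbon-carbon bond, C5-C7 reaches half of its change at 44% of the stretch of the path in which the bonds change. For the nitrogen-carbon bond, N3-C6 reaches half of its change at 51% of that stretch. On the shape of the whole course, the path has a single stage.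

What remains is the product end. Keep your eye on the same two distances and on the energy: at 98% of the stretch of the path in which the bonds change the electronic energy at B3LYP-D3(BJ)/def2-SVP in the gas phase is 41.6 kcal/mol below the complex of the two partners, with C5-C7 at 1.56 Å (bond order 0.98), N3-C6 at 1.61 Å (0.93).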